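`CN(C)[c:3]1ccc[c:2]([O:1][CH2:8][CH:4]=[CH2:6])[cH:10]1`

A: Start at the ether oxygen. O1 sits on ring carbon C2 and carries the allyl chain, with C8 bonded to oxygen, then C4, then the terminal carbon C6, which has a double bond to C4. C2 has two ring neighbours that bear hydrogen. One of them is C10, and on the other side of C10 stands C3 with the dimethylamino group. The reaction as drawn is `CN(C)[c:3]1ccc[c:2]([O:1][CH2:8][CH:4]=[CH2:6])[cH:10]1>>CN(C)[C:3]1=CC=C[C:2](=[O:1])[C@H:10]1[CH2:6][CH:4]=[CH2:8]`.

B: Where does the chain end up on the right-hand side?

A: On C10, the ring carbon between C2 and C3, and attached through its other end. C6 is now the methylene carbon on the ring, and C8 is the terminal carbon. So C10-C6 forms and O1-C8 breaks.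

B: And what becomes of the oxygen and the ring?

A: C2-O1 rises to a double bond, which makes the oxygen a ketone oxygen. In the chain, C8-C4 rises to a double bond and C4-C6 drops to a single bond. In the ring, C10-C2 and C3-C10 each drop to a single bond.

B: Does C10 keep its hydrogen?

A: Yes, as drawn. C10 ends up with four single bonds, to hydrogen, to the chain, to C2 and to C3, and the product is drawn with that stereocentre. The carbon ring stays six-membered, but it is no longer a benzene ring. C3 has a double bond to its unlabelled ring neighbour.

B: What shape do the reacting atoms take at the saddle point?

A: O1, C2, C10, C6, C4 and C8 form a six-membered ring in a chair, and C3 lies outside that ring, so C3-C10 is the changing bond outside it.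

B: How high is the saddle point of that chair?

A: Each number in a solvent rests on single points at the gas-phase geometries, in electronic energy at B3LYP-D3(BJ)/def2-SVP, and is set against the gas phase; the barrier is counted from the minimum at the reactant end of the path; up to 0.5 kcal/mol counts as about the same. The calculation finds a barrier of 31.6 kcal/mol in the gas phase.

B: In acetonitrile the conductor-like model lowers the barrier by 1.9 kcal/mol and SMD lowers it by 1.2 kcal/mol.

A: In toluene the conductor-like model lowers the barrier by 1.0 kcal/mol and SMD lowers it by 0.6 kcal/mol.

B: Acetonitrile leaves the barrier 0.9 kcal/mol below where toluene leaves it, both in the conductor-like model.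

A: The dimethylamino group stays on C3 from reactant to product.

B: By charge is meant the IAO charge.

A: The labelled atoms are the oxygen O1, the ring carbons C2, C3 and C10, and the allyl carbons C8, C4 and C6; at them C10-C6 forms, O1-C8 breaks, C2-O1 and C8-C4 rise to double bonds, and C10-C2, C4-C6 and C3-C10 drop to single bonds.

B: The labelled atoms bear 0.17 e more charge, whatever its sign, at the transition state than at the reactant end of the path. In every 100 steps computed alike whose labelled atoms bear over 0.10 e more charge, signs aside, at the transition state, acetonitrile in the conductor-like model lowers the barrier in 64, raises it in 16 and leaves it about the same in 20: this step belongs to the 64 with the lower barrier; in SMD acetonitrile lowers this step's barrier.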